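`COC[C:3]1([C:5](=O)[N:1]=[N+:4]=[N-:8])CC1>>COC[C:3]1([N:1]=[C:5]=O)CC1.[N:4]#[N:8]`

`O=[C:5]([N:1]=[N+:4]=[N-:8])[C:3]1(c2ccccc2)CC1>>[N:8]#[N:4].O=[C:5]=[N:1][C:3]1(c2ccccc2)CC1`

Taken from left to right as drawn, the one reaction is a Curtius rearrangement and so is the other.

The methoxymethyl member and the phenyl member share one frame: a cyclopropane ring bearing an acyl azide on one ring carbon. That ring carbon is C3; it holds the carbonyl carbon C5, C5 holds N1, and the azide chain runs on through N4 to N8. Each left-hand side is that one molecule. Each right-hand side is two molecules, an isocyanate and dinitrogen. The right-hand side has a new bond, C3-N1, which puts the nitrogen directly on the ring carbon. C3-C5 is lost, and N1-N4 is lost. C5-N1 rises to a double bond, and N4-N8 rises to a triple bond. The one group that differs is the group on C3 outside the ring: methoxymethyl in the methoxymethyl member, phenyl in the phenyl member. The methoxymethyl group is bound to C3 through its methylene carbon, the phenyl group through one of its ring carbons. On both sides the group sits directly on C3, an atom whose bonds change: beside C5 on the left-hand side, beside N1 on the right-hand side.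

The same structures, those optimised in the gas phase, are used in both media; which member has the lower, that is the more negative, reaction energy is said only for differences above 1.0 kcal/mol; only the medium changes; the reaction energies stay electronic and at B3LYP-D3(BJ)/def2-SVP; both reaction energies are defined alike: the difference between the separate, relaxed molecules of the two sides, with the left-hand side subtracted.

Taken in the gas phase, the reaction energy is -41.7 kcal/mol in the methoxymethyl member's case and -41.0 kcal/mol in the phenyl member's; with a difference of 0.7 kcal/mol no lower member is named.

The methoxymethyl member's reaction energy in a conductor-like polarizable continuum model of acetonitrile amounts to -42.6 kcal/mol, the phenyl member's to -39.8 kcal/mol; the methoxymethyl member's reaction energy is the lower of the two, by 2.8 kcal/mol.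

Subtracting the methoxymethyl member's reaction energy from the phenyl member's gives the energy of a formal exchange: the phenyl member's reaction forwards, the methoxymethyl member's backwards.

From the gas phase to the conductor-like model of acetonitrile, -0.9 kcal/mol is the shift of the methoxymethyl member's reaction energy and +1.2 kcal/mol that of the phenyl member's; that takes the difference from +0.7 kcal/mol to +2.8 kcal/mol: a change of 2.1 kcal/mol.

For 297 pairs from 203 reactions of the class, a reaction energy shifts by 0.6 kcal/mol in the median, a difference by 0.4 kcal/mol (sizes only); eight in ten differences change by 0.9 kcal/mol at most; a lower member is named in the gas phase in 148 pairs; in the conductor-like model of acetonitrile that member stays lower in 124, gives way in none, and the call is too close in 24; this pair was itself counted.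

For one more pair from the class, no correction is applied: the difference in the gas phase is taken over in the conductor-like model of acetonitrile, and eight times out of ten that misses by 0.9 kcal/mol or less; the lower member stays the lower in 124 of 148 pairs that can be ranked; for a single reaction energy the median shift is 0.6 kcal/mol, above the difference's 0.4 kcal/mol yet under two times that; the 0.9 kcal/mol reflects how the differences scatter, not how accurate the continuum model is.

For this pair the rule is off by 2.1 kcal/mol, a miss outside the 0.9 kcal/mol that covers eight pairs in ten; in the gas phase no lower member can be named, while in the conductor-like model of acetonitrile the methoxymethyl member lies lower.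

How often such an estimate holds was counted on some computed cases of the class; for further cases it may hold less often.

The gas-phase reaction energies are better taken from ωB97M-V/def2-TZVP, which on the same geometries gives -51.2 kcal/mol for the methoxymethyl member and -50.2 kcal/mol for the phenyl member.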